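`FC(F)[C:7]#[N+:4][S-:6].CC/[CH:5]=[CH:9]/C=O>>CC[C@H:5]1[C:7](C(F)F)=[N:4][S:6][C@@H:9]1C=O`

`[CH:7]#[N+:4][S-:6].CC/[CH:5]=[CH:9]/C=O>>CC[C@@H:5]1[CH:7]=[N:4][S:6][C@H:9]1C=O`

As drawn, from left to right, either reaction is a 1,3-dipolar cycloaddition of a nitrile sulfide to an alkene.

The single change between the two structures is the group on C7: the difluoromethyl member carries a difluoromethyl group there, the hydrogen member a hydrogen atom. The rest of the nitrile sulfide is the same in both: C7 is triply bonded to N4, N4 carries the positive formal charge and is bonded to S6, and S6 carries the negative formal charge. The alkene partner is also the same in both reactions: an unsaturated aldehyde with a chain of five carbons, C5 and C9 joined by a double bond, an ethyl group on C5 and the aldehyde group on C9. In both reactions two bonds form: C7-C5 and S6-C9. The C5-C9 double bond drops to a single bond, and the C7-N4 triple bond becomes a double bond. The group that differs sits directly on a reacting atom: C7 is one end of a new bond. Each product has a five-membered ring of three carbons, one nitrogen and one sulfur. Going round it, the atoms run C5, C7, N4, S6, C9 and back to C5. The ethyl group stays on C5, the aldehyde group on C9, and the group that differs on C7, outside the ring.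

Every barrier below is an electronic energy in the gas phase; the zero of both barriers is the separated molecules; the geometries come from B3LYP-D3(BJ)/def2-SVP for both levels; at 1.0 kcal/mol or less a gap counts as too close to call. At M06-2X/def2-TZVP the calculation gives 6.0 kcal/mol for the difluoromethyl member and 8.6 kcal/mol for the hydrogen member: the two lie 2.6 kcal/mol apart, and the difluoromethyl member has the lower barrier. The difluoromethyl member comes to a barrier of 4.6 kcal/mol at ωB97M-V/def2-TZVP, the hydrogen member to one of 7.6 kcal/mol; the gap is 3.0 kcal/mol, and the lower barrier is the difluoromethyl member's. The change from M06-2X/def2-TZVP to ωB97M-V/def2-TZVP moves the difluoromethyl member's barrier by -1.4 kcal/mol and the hydrogen member's by -1.0 kcal/mol; the gap, the hydrogen member's barrier less the difluoromethyl member's, goes from +2.6 kcal/mol to +3.0 kcal/mol: a move of 0.4 kcal/mol. Taking the counted pairs of the class together, 1,039 pairs of 586 reactions, a gap moves by 0.3 kcal/mol in the median where a barrier moves by 1.3 kcal/mol (sizes alone), and by 0.5 kcal/mol or less in eight pairs of ten; where the gap is called at M06-2X/def2-TZVP, in 696 pairs, the order holds at ωB97M-V/def2-TZVP in 641, turns in none and is too close to call in 55; the count holds this pair too. For a further pair of this class, take the gap at M06-2X/def2-TZVP as the estimate of the gap at ωB97M-V/def2-TZVP, usually to within 0.5 kcal/mol; the barriers themselves move at least twice as far: 1.3 kcal/mol in the median against 0.3 kcal/mol; what is counted is how the change of level carries through a pair, not the error of either level. The gap of this pair moves by 0.4 kcal/mol, which lies within the 0.5 kcal/mol of eight in ten; the order of the two holds, with the difluoromethyl member the lower at M06-2X/def2-TZVP as at ωB97M-V/def2-TZVP.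

How often such an estimate holds was counted on some computed cases of the class; for further cases it may hold less often.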